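The forecaster thought of a polar pairing on seeing the two molecules. One should be short of electrons, and the other should have electrons to give. I write the step out before I go on: `COC(=O)[c:4]1c(=O)o[cH:9][cH:1][cH:8]1.CC(=O)O[CH:7]=[CH2:6]>>COC(=O)[C@:4]12C(=O)O[C@H:9]([CH:1]=[CH:8]1)[CH2:6][C@@H:7]2OC(C)=O`. As drawn, from left to right, this step is a Diels-Alder reaction of a 2-pyrone with an alkene. Partner A is `COC(=O)[c:4]1[cH:8][cH:1][cH:9]oc1=O`, which bears C1, C4, C8 and C9, and partner B is `[CH2:6]=[CH:7]OC(C)=O`, which bears C6 and C7.

I read the ring. It has six atoms: C4, C8, C1, C9, the ring oxygen and the lactone carbonyl carbon. The ester group hangs on C4. C4 is also joined to the lactone carbonyl carbon. C9 is joined to the ring oxygen. C8, C1 and C9 each carry a hydrogen. Now the small molecule. C7 carries the acetoxy group through its oxygen, and C6 is a methylene end.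

Which bonds must I follow? Two bonds form, C4-C7 and C9-C6. I read the rest off the drawn product. C7-C6 drops to a single bond. C8-C1 rises to a double bond. C4-C8 and C1-C9 each drop to a single bond. C4 and C9 end up as bridgeheads, linked by three paths: through C8 and C1, through the lactone carbonyl carbon and the ring oxygen, and through C7 and C6. I commit to that reading.

The forecaster reasoned, mistakenly, that C4 would be the most electrophilic end of the ring, with the ester on it and the lactone carbonyl beside it; those groups in fact make the far end, C9, the electrophilic one. It reasoned that the acetoxy group would leave partial positive charge on C7. The forecaster expected C4-C7 to be the shorter and more advanced bond, and it expected C9-C6 to lag and stay longer. The forecaster pictured that short bond and that long bond placing the transition state in a central position along the path. The forecaster argued that the ring would have to give up stabilisation to react. It expected the cost of bringing two molecules together to add to the barrier.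

Now I turn to the calculation. I fix the end point of the path, so that I have something to measure against. In the product I find C4-C7 measuring 1.58 Å at the product end of the path and C9-C6 measuring 1.54 Å.

Back at the saddle point, the calculation has C4-C7 measuring 2.49 Å at the transition state. The forecast of 2.12 Å for C4-C7 is 0.37 Å shorter than the calculated value. I take the other new bond next, and the optimised structure has C9-C6 measuring 1.98 Å. The forecast of 2.62 Å for C9-C6 is 0.64 Å longer than the calculated value.

Lengths alone are a poor ruler, so I want bond orders too. By bond order is meant the Wiberg bond order in the IAO basis, by charge the IAO charge, at B3LYP-D3(BJ)/def2-SVP. The saddle point carries a C4-C7 bond order of 0.24 at the transition state and a C9-C6 bond order of 0.50. Put as progress, C4-C7 has made 26% of its change in bond order, and C9-C6 has made 51% of its change in bond order. C9-C6 is further along than C4-C7 at the transition state. I note a synchronicity of 0.68 at the transition state. Inside partner A I read a C8-C1 bond order of 1.54 at the transition state, a C4-C8 bond order of 1.31 and a C1-C9 bond order of 1.26. Partner B shows a C7-C6 bond order of 1.41. The path runs in one stage. On average the two forming bonds stand at 39% of their change in bond order at the transition state. The blind forecast that the transition state would be central does not hold: the transition state is early.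

What about charge between the two molecules? Partner A has taken up 0.15 e of charge at the transition state, and partner B has given up 0.15 e of charge at the transition state.

Energy is what I have left. Unless something else is named, an energy here is a free energy (harmonic, 1 atm) at ωB97M-V/def2-TZVP on geometries from B3LYP-D3(BJ)/def2-SVP in the gas phase, and a barrier is counted from the separated molecules. I take the overall step, and the calculation puts it at a reaction energy of -14.3 kcal/mol in free energy (harmonic, 1 atm) between the separate, relaxed molecules of the two sides at ωB97M-V/def2-TZVP//B3LYP-D3(BJ)/def2-SVP in the gas phase.

What does it cost to reach the saddle point? I split the cost by molecule. Partner A needs 23.8 kcal/mol of electronic energy to distort partner A into its transition-state shape at B3LYP-D3(BJ)/def2-SVP in the gas phase. Partner B needs 11.4 kcal/mol of electronic energy to distort partner B into its transition-state shape at B3LYP-D3(BJ)/def2-SVP in the gas phase. Against those stands an electronic interaction energy of -25.6 kcal/mol between the two distorted partners at the transition state at B3LYP-D3(BJ)/def2-SVP in the gas phase.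

Now the climb. I write down a barrier of 9.7 kcal/mol in electronic energy above the separated molecules at B3LYP-D3(BJ)/def2-SVP in the gas phase. The figure I want stands last, and the calculation gives a barrier of 32.0 kcal/mol in free energy (harmonic, 1 atm) above the separated molecules at ωB97M-V/def2-TZVP//B3LYP-D3(BJ)/def2-SVP in the gas phase. The blind forecast of 26.0 kcal/mol for the barrier in free energy (harmonic, 1 atm) above the separated molecules at ωB97M-V/def2-TZVP//B3LYP-D3(BJ)/def2-SVP in the gas phase lies 6.0 kcal/mol under the calculated value.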